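The reactant is built on a four-membered ring that contains a ketone carbonyl group, a methylene group and a carbon-carbon double bond, and an amide nitrogen is attached to one of the alkene carbons. The step is drawn, with labels on the reacting atoms, as `CC(=O)N(C)[C:9]1=[CH:2][C:8](=O)[CH2:1]1>>CC(=O)N(C)[C:9]([CH:2]=[C:8]=O)=[CH2:1]`. In the reactant, C8 carries the carbonyl oxygen and has C1, the methylene carbon, and C2 as its two ring neighbours. C2 bears one hydrogen and is double-bonded to C9. C9 closes the ring to C1 and carries the nitrogen, which also holds a methyl group and an acetyl group. Comparing the two sides of the drawing, C8-C1 breaks. C2-C9 drops to a single bond, while C8-C2 and C9-C1 each rise to a double bond. C8 ends up doubly bonded to both C2 and the oxygen, and C1 becomes a terminal methylene group on C9. The step drawn here, read from left to right, is an electrocyclic ring opening of a cyclobutenone to a vinylketene.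

How high does the saddle point between these structures lie? How does that height change when the method of calculation changes and the geometries stay the same? Where does the path end relative to its start? One saddle point can carry several correct numbers. Here, the setting, unless another is named: electronic energy, ωB97M-V/def2-TZVP//B3LYP-D3(BJ)/def2-SVP, the gas phase; a barrier is measured from the reactant at its lowest located minimum. For the opening of the ring, the calculation finds a barrier of 28.1 kcal/mol above the reactant at its lowest located minimum, in electronic energy at ωB97M-V/def2-TZVP//B3LYP-D3(BJ)/def2-SVP in the gas phase. The same saddle point carries other numbers as well: level after level on the same structures (the saddle point and the minima on both sides, from B3LYP-D3(BJ)/def2-SVP), the barrier in electronic energy above the reactant at its lowest located minimum in the gas phase reads 25.4 kcal/mol at B3LYP-D3(BJ)/def2-SVP, 26.8 kcal/mol at B3LYP/6-31G(d), 30.5 kcal/mol at ωB97X-D/def2-SVP, 29.2 kcal/mol at ωB97X-D/def2-TZVP and 28.1 kcal/mol at ωB97M-V/def2-TZVP. Each entry can also be read as a shift against the level that supplied the geometries. In one comparison, going from B3LYP-D3(BJ)/def2-SVP to B3LYP/6-31G(d)//B3LYP-D3(BJ)/def2-SVP, in electronic energy in the gas phase, raises the barrier, counted from the reactant at its lowest located minimum, by 1.4 kcal/mol. In a second, going from B3LYP-D3(BJ)/def2-SVP to ωB97X-D/def2-SVP//B3LYP-D3(BJ)/def2-SVP, in electronic energy in the gas phase, raises the barrier, counted from the reactant at its lowest located minimum, by 5.1 kcal/mol. In a third, going from B3LYP-D3(BJ)/def2-SVP to ωB97X-D/def2-TZVP//B3LYP-D3(BJ)/def2-SVP, in electronic energy in the gas phase, raises the barrier, counted from the reactant at its lowest located minimum, by 3.8 kcal/mol.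

What remains is where the step leads. The step has a 6.2 kcal/mol reaction energy between the minima at the two ends of the path, in electronic energy at B3LYP-D3(BJ)/def2-SVP in the gas phase. It also has a 7.4 kcal/mol reaction energy between the minima at the two ends of the path, in electronic energy at ωB97M-V/def2-TZVP//B3LYP-D3(BJ)/def2-SVP in the gas phase.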